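The thiazole ring, the anilino group and the methyl ester stay the same on both sides of this step. Here is the molecule: `C(=O)([O:1]C)/[C:7](=C(\Nc1ccccc1)S)[C:8]([NH:6][c:3]1[n:4]ccs1)=[O:2]`. No bond forms or breaks: this is a rotation about the carbon-nitrogen bond of an N-aryl amide. I start at the axis, C8-N6. The carbon end holds O2 and C7. C7 carries the ester, whose methoxy oxygen is O1, and it is doubly bonded to a carbon bearing a thiol group and the anilino nitrogen. The nitrogen end holds H6 and C3. C3 is the ring carbon bonded to sulfur and to N4. Between H6 and O1 the chain runs through N6, C8, C7 and the ester carbon. I note that path and keep it in mind. A neural network potential named OrbMol v2 produced energies and structures.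

The drawing leaves me several questions. Which neighbour of N6 faces O2 at each end of the motion? What happens to the contact between H6 and O1? Does N6 stay flat on the way over? Does the axis itself stretch? Do the neighbouring single bonds hold still? What does the whole turn cost?

I take the sides first. C3 and H6 trade places: C3 is on the side of O2 in the starting form, H6 in the final form. The torsion angle O2-C8-N6-H6 passes from about -175° through 58° at the top of the barrier to about 10°. The torsion O2-C8-N6-C3 passes from about -5° in the starting form to -66° at the top of the barrier and to about -165° in the final form. At the top of the barrier C3 and H6 straddle the carbonyl plane and lean toward O2.

Now I look at the nitrogen and the axis. The sum of the three bond angles at N6 reads about 335° at the top of the barrier, against 360° in the starting form and 360° in the final form. C8-N6 is 1.36 Å in the starting form, 1.45 Å at the top of the barrier and 1.38 Å in the final form. On the carbon end I read the neighbouring bonds. C8-O2 is 1.24 Å in the starting form, 1.22 Å at the top of the barrier and 1.22 Å in the final form. C8-C7 runs from 1.48 Å in the starting form to 1.44 Å at the top of the barrier and to 1.48 Å in the final form.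

Next comes the path I noted. The distance H6···O1 goes from 1.8 Å through 3.6 Å at the top of the barrier to 3.5 Å. The potential imitates ωB97M-V with def2-TZVPD. I turn to the bonds beside the axis. A turn about C7-C8 comes with the motion. N6-C3 turns as well on the way. The twist about N6-C3 (zero when flat) goes from about 5° in the starting form to about 35° at the top of the barrier and to about 15° in the final form.

Last, I come to the energies. The measure is gas-phase electronic energy, from the starting minimum. The turn demands a climb of 17.3 kcal/mol to the saddle point. A single initial conformer lies behind the barrier. The step ends 4.6 kcal/mol above its start. From the final form the molecule faces a return barrier of 12.7 kcal/mol. I leave one thing open at the nitrogen. Only one of the two paths over the top was followed.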